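`FC(F)(F)c1cccc(/[N:3]=[CH:2]/[CH:5]=[CH:7]\[CH3:1])c1`

H1-N3 has to be made and H1-C1 has to be broken in `FC(F)(F)c1cccc(/[N:3]=[CH:2]/[CH:5]=[CH:7]\[CH3:1])c1>>FC(F)(F)c1cccc([NH:3]/[CH:2]=[CH:5]\[CH:7]=[CH2:1])c1`. As drawn, from left to right, this step is a [1,5] sigmatropic shift of hydrogen from a methyl group, cis to the imine carbon and facing the lone pair of nitrogen, to the nitrogen of a 1-azadiene, giving a dienamine. The reactant `[CH3:1]/[CH:7]=[CH:5]\[CH:2]=[N:3]\c1cccc(C(F)(F)F)c1` is an imine whose nitrogen, N3, carries an aryl group: a benzene ring with a trifluoromethyl group meta to the nitrogen. N3 bears no hydrogen here. Its double bond runs to C2, and across that double bond the aryl group and C5 stand trans. C2 and C5 each carry one hydrogen and are joined by a single bond. C5 is double-bonded to C7, which also carries one hydrogen. The chain ends at C1, the methyl carbon, with three hydrogens, H1 among them. From C1 to N3 the chain counts five atoms, with C7, C5 and C2 between the two ends. In the product `[CH2:1]=[CH:7]/[CH:5]=[CH:2]\[NH:3]c1cccc(C(F)(F)F)c1`, C2-N3 drops to a single bond, C5-C2 rises to a double bond, C7-C5 drops to a single bond and C1-C7 rises to a double bond. N3 now bears the former H1 beside the aryl group and C2, C1 is a methylene end with two hydrogens, and across the new double bond between C2 and C5 the nitrogen and C7 stand cis. Barriers from the reactant at its lowest located minimum, in electronic energy, in the gas phase, on geometries optimised at B3LYP-D3(BJ)/def2-SVP. This step's barrier is 27.9 kcal/mol at M06-2X/def2-TZVP and 28.9 kcal/mol at ωB97M-V/def2-TZVP: it moves by +1.0 kcal/mol. Eight of ten of the 193 steps of its class computed alike show a move between +0.2 kcal/mol and +0.8 kcal/mol, with a median of +0.5 kcal/mol: this step lies over the upper end of that span. The barrier at ωB97M-V/def2-TZVP of a next step computed alike is estimated by its barrier at M06-2X/def2-TZVP with the class's median added, give or take 0.3 kcal/mol: of the steps counted, eight of ten or more bear that out. Before anything is added, this step's two barriers stand 1.0 kcal/mol apart; with the median added the sum reads 28.4 kcal/mol and misses by 0.5 kcal/mol: outside the allowance. This step is itself among the 193 steps counted.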